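The bonds to be made and broken stand in the labels of `CC(C)(c1ccc(F)cc1)[C:7]#[CH:1].Cl[B:6](Cl)[Cl:4]>>CC(C)(c1ccc(F)cc1)/[C:7](=[CH:1]/[Cl:4])[B:6](Cl)Cl`: C7-B6 and C1-Cl4 form, and B6-Cl4 breaks. As drawn, from left to right, this step is a haloboration of an alkyne, boron and the halogen adding to one side over four centres.

What are the two molecules? One is a terminal alkyne, with C7 and C1 joined by the triple bond. C1 carries a single hydrogen. C7 carries a carbon that bears two methyl groups and a benzene ring, and the ring has a fluorine para to that carbon. The other molecule is boron trichloride, in which B6 holds three chlorine atoms, Cl4 among them, and no formal charge stands on any atom.

Which alkyne carbon takes which atom? Boron goes to C7, the inner carbon, the one with the substituent. Chlorine goes to C1, the terminal carbon, the one with the hydrogen. Cl4 passes from B6 to C1.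

What does the product look like around its double bond? C7-C1, a triple bond in the alkyne, is a double bond in the product. C7 holds B6, now with two chlorine atoms, and the carbon with the methyl groups. C1 holds Cl4 and the hydrogen. As drawn, Cl4 and B6 stand cis to each other across C7-C1, and the hydrogen on C1 stands cis to the carbon with the methyl groups.

As its zero a barrier has the separated molecules; the level is B3LYP-D3(BJ)/def2-SVP throughout, and the kind of energy is electronic; nothing was optimised in a solvent model: the gas-phase geometries are kept, and the energy in such a model is computed on them as they are. For this step the calculation gives a barrier of 14.1 kcal/mol in the gas phase and of 11.8 kcal/mol in a conductor-like polarizable continuum model of toluene: a change of -2.3 kcal/mol. In the class as counted, 87 steps, the shifts centre on a median of -1.9 kcal/mol, with eight of ten inside -3.0 kcal/mol to -0.9 kcal/mol; this step is one of the counted; it lies within that span. If a further step of this class is in question, its barrier in the gas phase less 1.9 kcal/mol stands for the one in the conductor-like model of toluene, plus or minus 1.1 kcal/mol, the farthest that the span runs from its median; the margin tells how well the one medium's barrier can stand in for the other's, nothing on the continuum model's accuracy; the margin of this class is larger than half of its median shift (1.1 kcal/mol against 1.9 kcal/mol): in eight of ten counted steps the barrier shifts the same way, by -3.0 kcal/mol at one end and -0.9 kcal/mol at the other, so the class gives the direction and not the size. Taking this step as the case, 14.1 kcal/mol less 1.9 kcal/mol is 12.2 kcal/mol; in the conductor-like model of toluene the calculation finds 11.8 kcal/mol, and that leaves 0.4 kcal/mol, inside the margin; without the 1.9 kcal/mol of the rule the gap is 2.3 kcal/mol.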